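The ring of reacting atoms at the saddle point of `C/[N+:3]([O-:7])=[CH:6]/C#N.CC/[CH:4]=[N:1]/C>>CC[C@H:4]1[O:7][N:3](C)[C@H:6](C#N)[N:1]1C` has five members: N3, O7, C4, N1 and C6. The step drawn here, read from left to right, is a 1,3-dipolar cycloaddition of a nitrone to an imine. The structures show what has to change. In the left-hand molecule, N3 carries a formal positive charge, a methyl group and O7, which carries a formal negative charge; C6 carries the cyano group. In the imine, C4 carries the ethyl group and N1 a methyl group. Two bonds form, C6-N1 and O7-C4. C6-N3 drops to a single bond, and N1-C4 drops to a single bond as well. The product holds a five-membered ring, in the sequence O7, N3, C6, N1, C4. The transition state is endo.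

The saddle point and the minima on both sides were optimised at B3LYP-D3(BJ)/def2-SVP, and every other level here is a single point on those structures. How high is the barrier at the level of the optimisation, and what is the reaction energy? What does each other level give for this same saddle point? Unless something else is named, an energy here is an electronic energy at B3LYP-D3(BJ)/def2-SVP in the gas phase and a barrier is counted from the separated molecules. The calculation arrives at a barrier that comes to 17.5 kcal/mol above the separated molecules, in electronic energy at B3LYP-D3(BJ)/def2-SVP in the gas phase. For the step as a whole, the optimised structures have a reaction energy that comes to -17.5 kcal/mol between the separate, relaxed molecules of the two sides, in electronic energy at B3LYP-D3(BJ)/def2-SVP in the gas phase.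

Two other functionals on the basis set of the optimisation come next. The first single point yields a barrier that comes to 16.7 kcal/mol above the separated molecules, in electronic energy at PBE0-D3(BJ)/def2-SVP//B3LYP-D3(BJ)/def2-SVP in the gas phase. Its counterpart for the whole step is a reaction energy that comes to -24.4 kcal/mol between the separate, relaxed molecules of the two sides, in electronic energy at PBE0-D3(BJ)/def2-SVP//B3LYP-D3(BJ)/def2-SVP in the gas phase. In electronic energy in the gas phase, the change from B3LYP-D3(BJ)/def2-SVP to PBE0-D3(BJ)/def2-SVP//B3LYP-D3(BJ)/def2-SVP moves the barrier, counted from the separated molecules, by 0.8 kcal/mol: the two values count as about the same. The second functional brings a barrier that comes to 19.5 kcal/mol above the separated molecules, in electronic energy at ωB97X-D/def2-SVP//B3LYP-D3(BJ)/def2-SVP in the gas phase. The whole step there comes out as a reaction energy that comes to -25.2 kcal/mol between the separate, relaxed molecules of the two sides, in electronic energy at ωB97X-D/def2-SVP//B3LYP-D3(BJ)/def2-SVP in the gas phase. In electronic energy in the gas phase, the change from B3LYP-D3(BJ)/def2-SVP to ωB97X-D/def2-SVP//B3LYP-D3(BJ)/def2-SVP raises the barrier, counted from the separated molecules, by 2.0 kcal/mol.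

Two levels with another basis set remain, and the functional of the optimisation opens this pair. The computed values are a barrier that comes to 22.0 kcal/mol above the separated molecules, in electronic energy at B3LYP-D3(BJ)/def2-TZVP//B3LYP-D3(BJ)/def2-SVP in the gas phase and a reaction energy that comes to -11.1 kcal/mol between the separate, relaxed molecules of the two sides, in electronic energy at B3LYP-D3(BJ)/def2-TZVP//B3LYP-D3(BJ)/def2-SVP in the gas phase. In electronic energy in the gas phase, the change from B3LYP-D3(BJ)/def2-SVP to B3LYP-D3(BJ)/def2-TZVP//B3LYP-D3(BJ)/def2-SVP raises the barrier, counted from the separated molecules, by 4.5 kcal/mol. The last single point provides a barrier that comes to 21.8 kcal/mol above the separated molecules, in electronic energy at ωB97X-D/6-311+G(d,p)//B3LYP-D3(BJ)/def2-SVP in the gas phase. For the whole step, it provides a reaction energy that comes to -20.9 kcal/mol between the separate, relaxed molecules of the two sides, in electronic energy at ωB97X-D/6-311+G(d,p)//B3LYP-D3(BJ)/def2-SVP in the gas phase. In electronic energy in the gas phase, the change from B3LYP-D3(BJ)/def2-SVP to ωB97X-D/6-311+G(d,p)//B3LYP-D3(BJ)/def2-SVP raises the barrier, counted from the separated molecules, by 4.3 kcal/mol.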